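`F[C@@H:4]1[CH:8]=[CH:3][CH:7]=[CH:1]1>>F[C:4]1=[CH:8][CH:3]=[CH:7][CH2:1]1`

`COC(=O)[C@H:4]1[CH:8]=[CH:3][CH:7]=[CH:1]1>>COC(=O)[C:4]1=[CH:8][CH:3]=[CH:7][CH2:1]1`

Read from left to right, both reactions drawn here are of one class: each is a [1,5]-sigmatropic hydrogen shift.

The one change between the two structures is the group on C4: a fluorine atom in the fluoro member, and a methoxycarbonyl group, joined through its carbonyl carbon, in the methoxycarbonyl member. Each reactant is a cyclopentadiene, a five-membered carbon ring. C4 is its saturated carbon, carrying H4 and the changed group, and the ring double bonds are C8-C3 and C7-C1. In both reactions the H4-C4 bond breaks and the H4-C1 bond forms, which takes H4 from C4 to its ring neighbour C1. C4-C8 rises to a double bond, as does C3-C7. C8-C3 drops to a single bond, as does C7-C1. The changed group sits directly on a reacting atom, C4, and stays bonded there. Each product is again a cyclopentadiene, with C1 as the saturated ring carbon, bearing two hydrogens, and the group on the double-bonded C4.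

The level B3LYP-D3(BJ)/def2-SVP and the gas phase apply to every barrier here; each structure is optimised at B3LYP-D3(BJ)/def2-SVP, and the harmonic frequencies are computed on it at the same level; at 1.0 kcal/mol or less a gap counts as too close to call; a barrier means, for both members, the height above the reactant at its lowest located minimum; for the free energies every molecule counts as an ideal gas at 1 atm and 298.15 K.

The fluoro member's barrier stands at 25.5 kcal/mol and the methoxycarbonyl member's at 21.2 kcal/mol in electronic energy; the gap is 4.3 kcal/mol, and the lower barrier is the methoxycarbonyl member's.

The fluoro member comes to a barrier of 23.3 kcal/mol in free energy, the methoxycarbonyl member to one of 20.0 kcal/mol; the gap is 3.3 kcal/mol, and the lower barrier is the methoxycarbonyl member's.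

The fluoro member's barrier moves by -2.2 kcal/mol from electronic energy to free energy, the methoxycarbonyl member's by -1.2 kcal/mol; the gap, the methoxycarbonyl member's barrier less the fluoro member's, goes from -4.3 kcal/mol to -3.3 kcal/mol: a move of 1.0 kcal/mol.

Among 146 counted pairs that 105 reactions of the class form, the same change of the kind of energy moves a barrier by 1.7 kcal/mol in the median and a pair's gap by 0.3 kcal/mol, sizes without sign; eight of ten gaps move by 0.8 kcal/mol or less; 58 of the pairs have a gap that is called in electronic energy: in free energy the order is kept in 53 of these, turned round in none and too close to call in 5; this pair is among those counted.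

For a further pair of this class, the gap in electronic energy stands for the gap in free energy, give or take 0.8 kcal/mol in eight cases of ten; against a gap's 0.3 kcal/mol, a barrier's own median move is 1.7 kcal/mol: twice as much or more; how true the harmonic treatment is lies outside these numbers.

With 1.0 kcal/mol, the move of this pair's gap lies beyond the allowance of 0.8 kcal/mol; and the order stands: the lower barrier is the methoxycarbonyl member's in electronic energy and in free energy.

How often such an estimate holds was counted on some computed cases of the class; for further cases it may hold less often.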